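In `CCC[C:9]#[N+:10][C-:3](C)[CH:6]=[C:5](C)[CH3:1]>>CCC/[CH:9]=[N:10]/[C:3](C)=[CH:6]\[C:5](C)=[CH2:1]`, C9 on the left carries a propyl chain and is joined to N10, which bears the formal positive charge, while C3 on the other side of N10 bears the formal negative charge and a methyl group. C3 is bonded to C6, the vinyl carbon with a single hydrogen, and C6 is double-bonded to C5, which holds two methyl groups. One of those methyl groups is C1, and H1 is one of its hydrogens. H1-C9 forms and H1-C1 breaks. In the drawn product, C1-C5 rises to a double bond, C6-C3 rises to a double bond, C5-C6 drops to a single bond, and C9-N10 drops from a triple to a double bond.

As drawn, from left to right, this step is a [1,6] shift of hydrogen from a methyl group, cis to the dipole on the far carbon of the vinyl group, to the nitrile carbon of a C-vinyl nitrile ylide, giving a 2-azatriene.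

What number belongs to the saddle point of this step? How far does that number move when the level of theory changes on unchanged geometries, and how far when the gas phase gives way to a solvent? Where does the product lie relative to the reactant?

Any answer needs its convention named. What follows is electronic energy at ωB97M-V/def2-TZVP on geometries from B3LYP-D3(BJ)/def2-SVP in the gas phase, with each barrier counted from the reactant at its lowest located minimum, wherever nothing else is named. In the calculation, the saddle point of this step stands at a barrier of 13.6 kcal/mol at ωB97M-V/def2-TZVP//B3LYP-D3(BJ)/def2-SVP in the gas phase, in electronic energy, above the reactant at its lowest located minimum.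

The same geometries can carry other levels of theory. On the geometries optimised at B3LYP-D3(BJ)/def2-SVP, the saddle point's and those of the minima on both sides, the barrier in electronic energy above the reactant at its lowest located minimum in the gas phase comes to 10.3 kcal/mol at B3LYP-D3(BJ)/def2-SVP, 9.5 kcal/mol at PBE0-D3(BJ)/def2-TZVP, 12.9 kcal/mol at ωB97X-D/def2-TZVP and 13.6 kcal/mol at ωB97M-V/def2-TZVP. Each of these can then be read against the level that produced the geometries. In the first comparison, from B3LYP-D3(BJ)/def2-SVP to PBE0-D3(BJ)/def2-TZVP//B3LYP-D3(BJ)/def2-SVP the barrier, counted from the reactant at its lowest located minimum, moves by 0.8 kcal/mol: the two values count as about the same; both barriers are in electronic energy in the gas phase. In the second, from B3LYP-D3(BJ)/def2-SVP to ωB97X-D/def2-TZVP//B3LYP-D3(BJ)/def2-SVP the barrier, counted from the reactant at its lowest located minimum, rises by 2.6 kcal/mol; both barriers are in electronic energy in the gas phase.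

Which way does the saddle point move once a continuum surrounds the molecule? Going from the gas phase to a conductor-like polarizable continuum model of acetonitrile at B3LYP-D3(BJ)/def2-SVP, in electronic energy, raises the barrier, counted from the reactant at its lowest located minimum, by 1.2 kcal/mol; going from the gas phase to the SMD (solvation model based on density) continuum model of acetonitrile at B3LYP-D3(BJ)/def2-SVP, in electronic energy, raises the barrier, counted from the reactant at its lowest located minimum, by 1.9 kcal/mol. Turning to the other solvent, going from the gas phase to a conductor-like polarizable continuum model of toluene at B3LYP-D3(BJ)/def2-SVP, in electronic energy, moves the barrier, counted from the reactant at its lowest located minimum, by 0.6 kcal/mol: the two values count as about the same; going from the gas phase to the SMD (solvation model based on density) continuum model of toluene at B3LYP-D3(BJ)/def2-SVP, in electronic energy, raises the barrier, counted from the reactant at its lowest located minimum, by 1.2 kcal/mol.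

The step ends with a reaction energy of -24.1 kcal/mol at ωB97M-V/def2-TZVP//B3LYP-D3(BJ)/def2-SVP in the gas phase, in electronic energy, between the minima at the two ends of the path. The calculation also gives a reaction energy of -18.4 kcal/mol at B3LYP-D3(BJ)/def2-SVP in the gas phase, in electronic energy, between the minima at the two ends of the path.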